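Read as drawn, `C/[N:4]=[N+:7](\C)[N-:1]C1CCC1` is a chain of three nitrogens. N1 carries the cyclobutyl group and a formal negative charge. N7, in the middle, carries a methyl group and a formal positive charge. N4, at the other end, carries a methyl group and is doubly bonded to N7. The partner `[CH:2]#[C:3]Cl` is a terminal alkyne: C3 bears the chlorine and C2 bears the hydrogen. The two ends of the chain carry different groups and the two ends of the triple bond differ as well, so the partners can join in two ways.

On path 1, N4-C2 forms and N1-C3 forms, giving `C[N:4]1[CH:2]=[C:3](Cl)[N:1](C2CCC2)[N:7]1C`, in which the chlorine-bearing carbon is bonded to the nitrogen with the cyclobutyl group. On path 2, N4-C3 forms and N1-C2 forms, giving `C[N:4]1[C:3](Cl)=[CH:2][N:1](C2CCC2)[N:7]1C`, in which the chlorine-bearing carbon is bonded to N4. Each product is a ring of five atoms, three nitrogens and two carbons, with the cyclobutyl group on N1 and methyl groups on N4 and N7.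

From these structures the forecaster reasoned that N1 would be the nucleophilic end of the chain. The forecaster judged that the larger orbital lobe of the alkyne would sit on C2 and away from the chlorine. It reasoned that N1 would then bond to C2 and that N4 would take C3. The forecaster argued that path 1 would bring the cyclobutyl group and the chlorine onto the same forming bond. Path 2 should instead set N1 over the carbon with the hydrogen and leave the chlorine opposite the small methyl group on N4. The forecaster expected that path 2 would have the lower barrier.

Barriers are counted from the separated molecules; unless something else is named they are given in electronic energy, in the gas phase, at ωB97M-V/def2-TZVP//B3LYP-D3(BJ)/def2-SVP. For the two barriers, the blind forecast that path 2 would have the lower barrier does not hold: the barrier in electronic energy above the separated molecules at ωB97M-V/def2-TZVP//B3LYP-D3(BJ)/def2-SVP in the gas phase on path 1, 16.7 kcal/mol, and that on path 2, 15.9 kcal/mol, are about the same.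

The reacting atoms N1, N7, N4, C2 and C3 form a ring of five atoms at each transition state, and the forming bonds are the place to look next. N4-C2 at the transition state of path 1, 2.13 Å, is shorter than N1-C3, 2.24 Å. How far a bond has come is a separate question from its length. Bond orders are Wiberg bond orders in the IAO basis, at B3LYP-D3(BJ)/def2-SVP. N4-C2 and N1-C3 are about equally far along at the transition state of path 1.

Turning to path 2, the carbon bearing chlorine now meets N4 and the carbon bearing hydrogen meets N1. N1-C2 at the transition state of path 2, 2.23 Å, is longer than N4-C3, 2.15 Å. As for progress on this path, at the transition state of path 2, N4-C3 and N1-C2 are about equally far along.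

With both structures in view, the energies can be set against each other. For the gap itself, the barrier in electronic energy above the separated molecules at ωB97M-V/def2-TZVP//B3LYP-D3(BJ)/def2-SVP in the gas phase of path 2 and that of path 1 lie 0.8 kcal/mol apart, which counts as about the same. At this separation, path 2 and path 1 lie too close to name a winner.

Set side by side, the two paths are about the same in the mean share of their change in bond order that the two forming bonds have made and the synchronicity, all at the transition state. Their place along the reaction coordinate can be stated for both at once: the transition state is early in both paths.

Beyond the saddle points lie the two products, which differ in where the chlorine sits on the ring. The reaction energy in electronic energy between the separate, relaxed molecules of the two sides at ωB97M-V/def2-TZVP//B3LYP-D3(BJ)/def2-SVP in the gas phase on path 1, -60.3 kcal/mol, and that on path 2, -60.0 kcal/mol, are about the same. The last comparison repeats the barriers with the method that produced the geometries. The barrier in electronic energy above the separated molecules at B3LYP-D3(BJ)/def2-SVP in the gas phase on path 1, 12.2 kcal/mol, and that on path 2, 11.3 kcal/mol, are about the same.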